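Question: which bonds does this step make and unmake between its two molecules, and what does the calculation give for it?

Read off the drawing, methoxyketene `CO[CH:2]=[C:3]=O` carries a methoxy group and a hydrogen on its terminal carbon C2, next to the central ketene carbon C3, and ethylmethylketene `CC[C:4](C)=[C:6]=O` carries an ethyl and a methyl group on its terminal carbon C4, next to the central ketene carbon C6; the product side is the single molecule `CC[C@@:4]1(C)[C:3](=O)[C@H:2](OC)[C:6]1=O`.

As drawn, from left to right, this step is a [2+2] cycloaddition of two ketenes to a cyclobutane-1,3-dione.

The new bonds run between the two ketenes, each from the terminal carbon of one to the central carbon of the other. C2-C6 forms between the methoxy-bearing carbon and the central carbon of ethylmethylketene. C3-C4 forms between the central carbon of methoxyketene and the carbon bearing the ethyl and methyl groups. None of the drawn connections is severed: C2-C3 drops to a single bond, and C4-C6 drops to a single bond. The product's ring consists of four carbon atoms, two from each ketene. C3 and C6 are the ketone carbons of the dione, each now bonded to both C2 and C4. C4 has become a quaternary carbon and C2 a tertiary one, and the drawing gives each of the two a defined configuration.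

The geometries, the harmonic frequencies and the energies all come from one level, B3LYP-D3(BJ)/def2-SVP in the gas phase; throughout this class two molecules become one; both reaction energies are differences between the separate, relaxed molecules of the two sides, product side less reactant side; each species counts as an ideal gas at 1 atm, 298.15 K. This step has an electronic reaction energy of -36.6 kcal/mol; in free energy it stands at -19.7 kcal/mol: a correction of +16.9 kcal/mol. The entropy term alone comes to +14.5 kcal/mol: the product is one molecule where two moved and turned freely, and that motion is now vibration; zero-point energy and thermal enthalpy make up the other +2.4 kcal/mol of the correction. Whatever the class, over 22,021 computed steps in which two molecules become one, the largest with 28 non-hydrogen atoms, +18.1 kcal/mol is the median correction, and from +16.1 kcal/mol to +19.7 kcal/mol lie four in five; without a class to go by, the estimate is the electronic reaction energy plus 18.1 kcal/mol, give or take 2.0 kcal/mol. The margin is too narrow for some kinds of joining, though, whose correction is only about 15 kcal/mol. +16.6 kcal/mol is the median correction of 52 counted steps of this one class; four in five of them lie from +15.8 kcal/mol to +17.3 kcal/mol; the step told here stands inside that range. On a further step of the class the estimate of the reaction energy in free energy is its electronic reaction energy plus 16.6 kcal/mol, give or take 0.8 kcal/mol, that range's farthest reach from its median; a margin here is on the correction alone, not on the reaction energy's own accuracy. For this step the coarser estimate is -18.5 kcal/mol, the computed value -19.7 kcal/mol: 1.2 kcal/mol away, inside the coarser rule's margin of 2.0 kcal/mol. By the class's rule the estimate is -36.6 kcal/mol plus 16.6 kcal/mol, or -20.0 kcal/mol: a gap of 0.3 kcal/mol to the computed -19.7 kcal/mol, inside that rule's margin of 0.8 kcal/mol; here the class's rule comes nearer.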